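Seen as drawn, `Fc1cccc([N:9]=[N+:5]=[N-:1])c1.C[C:6](C)=[CH:2]CC#N>>C[C:6]1(C)[N:9](c2cccc(F)c2)[N:5]=[N:1][C@@H:2]1CC#N` was to the forecaster the meeting of an aryl azide with a trisubstituted alkene, and it expected a sluggish reaction. The step drawn here, read from left to right, is a 1,3-dipolar cycloaddition of an azide to an alkene. Partner A is `[N-:1]=[N+:5]=[N:9]c1cccc(F)c1`, which bears N1, N5 and N9, and partner B is `C[C:6](C)=[CH:2]CC#N`, which bears C2 and C6.

The structures alone fix which atoms meet. Partner A carries a fluorophenyl ring on N9, while N1 stands at the open end of the azide chain and N5 stands between them. Partner B has a carbon-carbon double bond between C6 and C2; C6 bears two methyl groups, and C2 bears one hydrogen and the cyanomethyl chain, which ends in the cyano group. Two bonds form, N9-C6 and N1-C2, and the product is a ring of five atoms, C6, N9, N5, N1 and C2, in which C6-C2 and N9-N5 drop to single bonds. The fluorophenyl ring stays on N9 throughout, and the double bond of the product ring lies between N1 and N5.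

The forecaster reasoned that this alkene should be a reluctant partner for an azide, since it would not be strongly electron-poor. It thought that the two methyl groups on C6 would stand in the way of the forming N9-C6 bond. The forecaster judged that the fluorine on the ring should make only a mild electronic difference to the barrier. The forecaster concluded that these points should set the height of the barrier above the complex of the two partners, and it named a figure in kilocalories per mole.

The forecaster expected a transition state in which both new bonds are forming but unevenly. It reasoned that N1-C2 should be the shorter bond, since C2 would be the less encumbered carbon, and that N9-C6 should stay longer, since two methyl groups and the substituted azide nitrogen would keep it back. It guessed a distance for each of the two. The forecaster reasoned that both forming bonds would still be beyond their final lengths and that the azide would be only moderately bent. It concluded that the transition state should stand roughly midway along the path, and it called that central.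

The calculation starts from the frontier orbitals of the separate partners. On one side stand the HOMO of partner A at -6.6 eV at B3LYP-D3(BJ)/def2-SVP and the LUMO of partner A at -1.3 eV at B3LYP-D3(BJ)/def2-SVP. On the other stand the HOMO of partner B at -7.1 eV at B3LYP-D3(BJ)/def2-SVP and the LUMO of partner B at -0.1 eV at B3LYP-D3(BJ)/def2-SVP. The gap from the HOMO of partner B to the LUMO of partner A at B3LYP-D3(BJ)/def2-SVP, 5.8 eV, is smaller than the gap from the HOMO of partner A to the LUMO of partner B at B3LYP-D3(BJ)/def2-SVP, 6.5 eV.

At the saddle point the reacting atoms form a ring of five atoms. The geometry there is the place to look for the two new bonds. The optimised structure has N9-C6 at 2.21 Å at the transition state. The forecast of 2.35 Å for N9-C6 proved 0.14 Å too long, which counts as a hit. On the other side of that ring the computed geometry has N1-C2 at 2.09 Å, and the forecast of 2.15 Å for N1-C2 proved 0.06 Å too long, which counts as a hit. The finished ring has N9-C6 at 1.49 Å at the product end of the path and N1-C2 at 1.48 Å.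

The energy of the climb is the next question. What follows is electronic energy at ωB97M-V/def2-TZVP on geometries from B3LYP-D3(BJ)/def2-SVP in the gas phase, with each barrier counted from the complex of the two partners, wherever nothing else is named. The path has a single stage. Bringing the two partners into the saddle-point geometry has a price, and the electronic distortion energy of partner A at B3LYP-D3(BJ)/def2-SVP in the gas phase, 23.7 kcal/mol, is larger than that of partner B, 10.2 kcal/mol. Against it stands an electronic interaction energy of -22.7 kcal/mol between the two distorted partners at the transition state at B3LYP-D3(BJ)/def2-SVP in the gas phase. The 23.7 kcal/mol of electronic energy to distort partner A, the 10.2 kcal/mol of electronic energy to distort partner B and the electronic interaction energy of -22.7 kcal/mol between them add up to the barrier of 11.2 kcal/mol in electronic energy above the separated molecules at B3LYP-D3(BJ)/def2-SVP in the gas phase. The second starting point gives a barrier of 21.4 kcal/mol in electronic energy above the complex of the two partners at B3LYP-D3(BJ)/def2-SVP in the gas phase. The depth of the complex is no sharp number here: in a double-zeta basis close partners borrow each other's basis functions, and that lowers both the complex and the transition state by a few kcal/mol against the separated molecules.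

What remains is the height of the climb itself. The calculation arrives at a barrier of 26.2 kcal/mol in electronic energy above the complex of the two partners at ωB97M-V/def2-TZVP//B3LYP-D3(BJ)/def2-SVP in the gas phase. The blind forecast of 25.0 kcal/mol for the barrier in electronic energy above the complex of the two partners at ωB97M-V/def2-TZVP//B3LYP-D3(BJ)/def2-SVP in the gas phase proved 1.2 kcal/mol too low, which counts as a hit. For the whole step the calculation has a reaction energy of -21.1 kcal/mol in electronic energy between the minima at the two ends of the path at ωB97M-V/def2-TZVP//B3LYP-D3(BJ)/def2-SVP in the gas phase.

By bond order is meant the Wiberg bond order in the IAO basis, by charge the IAO charge, at B3LYP-D3(BJ)/def2-SVP. Between the partners, partner A has taken up 0.09 e of charge at the transition state, and partner B has given up 0.09 e of charge at the transition state. The two forming bonds come next: the bond order of N1-C2 at the transition state, 0.39, is larger than that of N9-C6, 0.29. The bonds inside the partners show N9-N5 with a bond order of 1.38 at the transition state, C6-C2 with a bond order of 1.47 and N1-N5 with a bond order of 2.08. Measured against the whole path, N9-C6 stands at 31% of its change in bond order, and N1-C2 stands at 40% of its change in bond order. On average the two forming bonds stand at 35% of their change in bond order, with a synchronicity of 0.88 at the transition state. The blind forecast that the transition state would be central does not hold: the transition state is early.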